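`Fc1cc(F)cc([CH2:3][OH:7])c1.COC[C:4](C)=[O:5]>>Fc1cc(F)cc([CH:3]=[O:7])c1.COC[C@H:4](C)[OH:5]`

`C1CC1[CH2:3][OH:7].COC[C:4](C)=[O:5]>>C1CC1[CH:3]=[O:7].COC[C@@H:4](C)[OH:5]`

As drawn, from left to right, either reaction is an uncatalysed transfer of two hydrogens from an alcohol to a carbonyl group.

Same in both: the carbonyl partner, methoxyacetone, `COC[C:4](C)=[O:5]`. Its C4 carries the carbonyl oxygen O5, a methyl group and a methoxymethyl group. The other molecule is a primary alcohol each time, `[OH:7][CH2:3]c1cc(F)cc(F)c1` in the 3,5-difluorophenyl member and `[OH:7][CH2:3]C1CC1` in the cyclopropyl member. In both alcohols, C3 holds O7, H3 and a further hydrogen, and H7 sits on O7.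

The bond changes are also shared. Two bonds break, H3-C3 and O7-H7. Two bonds form, H3-C4 and H7-O5. Along with these, C4-O5 drops to a single bond and C3-O7 rises to a double bond.

The change from one member to the other is the group on C3. The 3,5-difluorophenyl group is a benzene ring with fluorine on both positions meta to its point of attachment. The cyclopropyl group is a three-membered carbon ring. Either group is bonded directly to C3, a reacting atom: the carbon where H3-C3 breaks. The fluorine atoms are bonded to ring carbons and to no reacting atom.

Products: the aldehyde, `[O:7]=[CH:3]c1cc(F)cc(F)c1` or `[O:7]=[CH:3]C1CC1`, where C3 bears one hydrogen and the double bond to O7; and the secondary alcohol, `COC[C@H:4](C)[OH:5]` or `COC[C@@H:4](C)[OH:5]`, with the former H3 on C4 and the former H7 on O5. These drawings of the secondary alcohol are mirror images, and each reaction gives both enantiomers.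

Gaps of 1.0 kcal/mol or less are left uncalled; for either member a barrier is the height above the separated molecules; one set of geometries, from the gas phase, serves both media; every barrier below is an electronic energy at B3LYP-D3(BJ)/def2-SVP.

The barriers in the gas phase are 15.5 kcal/mol for the 3,5-difluorophenyl member and 18.7 kcal/mol for the cyclopropyl member: the 3,5-difluorophenyl member has the lower barrier, by 3.2 kcal/mol.

In a conductor-like polarizable continuum model of acetonitrile one finds a barrier of 18.7 kcal/mol for the 3,5-difluorophenyl member and of 20.7 kcal/mol for the cyclopropyl member; between the two lies a gap of 2.0 kcal/mol, the 3,5-difluorophenyl member being the lower.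

From the gas phase to the conductor-like model of acetonitrile the 3,5-difluorophenyl member's barrier moves by +3.2 kcal/mol and the cyclopropyl member's by +2.0 kcal/mol; with its sign, as the cyclopropyl member's barrier less the 3,5-difluorophenyl member's, the gap reads +3.2 kcal/mol and then +2.0 kcal/mol: a move of 1.2 kcal/mol.

Over 271 counted pairs, made of 267 reactions of this class, a gap moves by 0.4 kcal/mol in the median where a barrier moves by 2.4 kcal/mol (sizes alone), and by 0.9 kcal/mol or less in eight pairs of ten; 163 of the pairs have a gap that is called in the gas phase: in the conductor-like model of acetonitrile the order is kept in 133 of these, turned round in none and too close to call in 30; this pair is one of those counted.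

Should a further pair of this class come up, the gap in the conductor-like model of acetonitrile is estimated as the gap in the gas phase, plus or minus 0.9 kcal/mol in eight cases of ten; the barriers themselves move at least twice as far: 2.4 kcal/mol in the median against 0.4 kcal/mol; what is counted is what the change of medium does to a pair's gap, not the error of the continuum model.

With 1.2 kcal/mol, the move of this pair's gap lies beyond the allowance of 0.9 kcal/mol; the pair's order holds: the 3,5-difluorophenyl member has the lower barrier in the gas phase and in the conductor-like model of acetonitrile.

How often such an estimate holds was counted on some computed cases of the class; for further cases it may hold less often.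

Outside that comparison, on the same geometries, the more reliable ωB97M-V/def2-TZVP gives gas-phase barriers of 25.5 kcal/mol for the 3,5-difluorophenyl member and 28.2 kcal/mol for the cyclopropyl member.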